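`C/[N+:6]([CH2-:4])=[CH:1]/C.CC(C)[C:7]#[CH:5]`

I start with the ring. Five atoms: C1, N6, C4, C5, C7. The reaction of the isopropyl member is drawn as `C/[N+:6]([CH2-:4])=[CH:1]/C.CC(C)[C:7]#[CH:5]>>CC(C)[C:7]1=[CH:5][CH2:4][N:6](C)[C@H:1]1C`. N6 stands between C1, which carries a methyl group, and C4, the methylene end. The alkyne brings in C5 and C7. Two bonds form, C1-C7 and C4-C5, and the ring closes. C1-N6 drops to a single bond. The triple bond C7-C5 ends as a double bond.

Now the one change. I replace the alkyne with `[CH:5]#[C:7]Cl`, the chloro member. The chloro group takes the place of the isopropyl group on C7, and everything else stays as drawn. So the change sits directly on a reacting atom: C7 is one end of the new bond C1-C7, and C5 is its neighbour. That gives me my questions. What happens to the barrier? Does C1-C7 respond at the transition state? Does C4-C5, one atom further from the group, respond? Where does the step end?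

I take the barrier now. Unless the sentence names something else, read every energy as electronic energy at ωB97M-V/def2-TZVP on geometries from B3LYP-D3(BJ)/def2-SVP in the gas phase and every barrier as measured from the separated molecules. Going through the pair, from the chloro member to the isopropyl member the barrier in electronic energy above the separated molecules at ωB97M-V/def2-TZVP//B3LYP-D3(BJ)/def2-SVP in the gas phase goes up by 1.9 kcal/mol, from 0.5 kcal/mol to 2.4 kcal/mol.

Next come the transition states, one bond at a time. By bond order is meant the Wiberg bond order in the IAO basis, at B3LYP-D3(BJ)/def2-SVP. I begin with C1-C7, the bond on the changed atom. The two members are about the same in the mean share of their change in bond order that the two forming bonds have made, the share of its change in bond order that C1-C7 has made and the synchronicity, all at the transition state. That leaves C4-C5, the bond at the other alkyne carbon. In the calculation, the share of its change in bond order that C4-C5 has made at the transition state of the isopropyl member, 21%, is larger than that at the transition state of the chloro member, 15%.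

How do the two new bonds stand against each other within each member? I look at the isopropyl member again: C4-C5 and C1-C7 are about equally far along at the transition state of the isopropyl member. I turn to the chloro member: C1-C7 and C4-C5 are about equally far along at the transition state of the chloro member. And where on the path do these saddle points lie? The transition state is early in both members.

Now the end of the step. The ring is closed, the double bond joins C5 and C7, and the group is still on C7. For these products, the reaction energy in electronic energy between the separate, relaxed molecules of the two sides at ωB97M-V/def2-TZVP//B3LYP-D3(BJ)/def2-SVP in the gas phase for the chloro member, -93.7 kcal/mol, is lower than that for the isopropyl member, -84.9 kcal/mol.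

Last, I look at the barriers once more. The barrier in electronic energy above the separated molecules at B3LYP-D3(BJ)/def2-SVP in the gas phase for the chloro member, -2.0 kcal/mol, is lower than that for the isopropyl member, -0.3 kcal/mol.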